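`COC(C[CH2:4][N+:9]#[C-:8])OC>>COC(C[CH2:4][C:8]#[N:9])OC`

`C1COC(C[CH2:4][N+:9]#[C-:8])O1>>C1COC(C[CH2:4][C:8]#[N:9])O1`

Read from left to right, both reactions drawn here are of one class: each is a rearrangement of an isocyanide to a nitrile.

The single change between the two structures is the group at the open end of the chain: the dimethoxymethyl member carries two separate methoxy groups on one carbon, and the 1,3-dioxolan-2-yl member has the two oxygens on that carbon linked by a two-carbon bridge, which closes a five-membered ring. Each molecule is a short chain with an isocyano group at its other end, where nitrogen N9 is bound to the methylene carbon C4 and the terminal carbon C8 is bound to N9 alone. In both reactions the C4-N9 bond breaks and the C4-C8 bond forms, and C8 and N9 stay joined to one another. The changed group lies not on a reacting atom but on a neighbour of one: one unlabelled methylene carbon separates C4 from the carbon that holds the two oxygens. The products are nitriles, in which C4 carries the cyano group through C8, with N9 at the chain end.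

Both members' barriers are counted from the reactant at its lowest located minimum; a gap is called only where it is larger than 1.0 kcal/mol; electronic energy and the level B3LYP-D3(BJ)/def2-SVP hold for every barrier here; each structure is the one optimised in the gas phase, and the solvent model is laid on it by a single point.

The barriers in the gas phase are 43.1 kcal/mol for the dimethoxymethyl member and 44.2 kcal/mol for the 1,3-dioxolan-2-yl member; the gap is 1.1 kcal/mol, and the lower barrier is the dimethoxymethyl member's.

In a conductor-like polarizable continuum model of acetonitrile the barrier is 43.7 kcal/mol for the dimethoxymethyl member and 44.6 kcal/mol for the 1,3-dioxolan-2-yl member; the gap, 0.9 kcal/mol, is too close to call.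

The change from the gas phase to the conductor-like model of acetonitrile moves the dimethoxymethyl member's barrier by +0.6 kcal/mol and the 1,3-dioxolan-2-yl member's by +0.4 kcal/mol: the gap (the 1,3-dioxolan-2-yl member's barrier less the dimethoxymethyl member's) goes from +1.1 kcal/mol to +0.9 kcal/mol and so moves by 0.2 kcal/mol.

Over 134 counted pairs, made of 132 reactions of this class, barriers move by 0.5 kcal/mol in the median, gaps by 0.2 kcal/mol, each taken without its sign; in eight of ten pairs the gap moves by 0.4 kcal/mol at most; of the 17 pairs whose gap is called in the gas phase, the order is kept in the conductor-like model of acetonitrile by 9, turned round by none and too close to call for 8; this pair is among those counted.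

As for a further pair of this class, the gap in the conductor-like model of acetonitrile is estimated as the gap in the gas phase, plus or minus 0.4 kcal/mol in eight cases of ten; the barriers themselves move at least twice as far: 0.5 kcal/mol in the median against 0.2 kcal/mol; what is counted is how the change of medium carries through a pair, not the error of the continuum model.

For this pair the gap's move is 0.2 kcal/mol: within the 0.4 kcal/mol of eight in ten; the order of the two is called in the gas phase and too close to call in the conductor-like model of acetonitrile.

How often such an estimate holds was counted on some computed cases of the class; for further cases it may hold less often.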